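Take the ethylthio member as drawn: `CCS/[CH:8]=[CH:6]/[CH:1]=[CH2:5].FC(F)[CH:4]=[O:2]>>CCS[C@H:8]1[CH:6]=[CH:1][CH2:5][C@@H:4](C(F)F)[O:2]1`. The ethylthio group sits directly on C8, one end of the four-carbon chain of C8, C6, C1 and C5. The other end, C5, is a methylene carbon that bears no substituent, and the two inner carbons, C6 and C1, carry hydrogen alone. The partner, `[O:2]=[CH:4]C(F)F`, is the same in all seven members, with a difluoromethyl group on the carbonyl carbon C4.

The bond changes as drawn are shared as well. C5-C4 forms and C8-O2 forms, and the reacting atoms make a ring of six atoms at the transition state. C4-O2 drops to a single bond, C6-C8 and C5-C1 drop to single bonds, and C1-C6 rises to a double bond.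

What differs is the group on C8, one bond away from a reacting atom. The members fall into three groups by what is attached there. Sulfur is the attached atom in the ethylthio member and oxygen in the acetoxy member, `[CH2:5]=[CH:1]/[CH:6]=[CH:8]/OC(C)=O`. In the products, C8 is then joined to O2 as well as to that atom: `CC(=O)O[C@@H:8]1[CH:6]=[CH:1][CH2:5][C@H:4](C(F)F)[O:2]1` has two oxygens on C8, and `CCS[C@H:8]1[CH:6]=[CH:1][CH2:5][C@@H:4](C(F)F)[O:2]1` has one oxygen and one sulfur. A ring is attached through one of its carbons in three members: the 2-furyl member `[CH2:5]=[CH:1]/[CH:6]=[CH:8]/c1ccco1`, the 2-thienyl member `[CH2:5]=[CH:1]/[CH:6]=[CH:8]/c1cccs1` and the cyclopropyl member `[CH2:5]=[CH:1]/[CH:6]=[CH:8]/C1CC1`. The remaining two have an open-chain carbon on C8, in `C=C/C=C/COC` a methylene carbon joined to the methoxy oxygen, and in `C=C/C=C/C(F)(F)F` a carbon with three fluorines.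

What is the barrier for each member, and which other quantity changes along with it? The discussion concerns these seven members alone. The level is ωB97M-V/def2-TZVP//B3LYP-D3(BJ)/def2-SVP in the gas phase, the energies are given in electronic energy and a barrier is counted from the separated molecules, unless something else is named.

Set side by side, the barrier in electronic energy above the separated molecules at ωB97M-V/def2-TZVP//B3LYP-D3(BJ)/def2-SVP in the gas phase for the ethylthio member, 13.3 kcal/mol, is lower than that for the methoxymethyl member, 15.0 kcal/mol. For a second pair, the barrier in electronic energy above the separated molecules at ωB97M-V/def2-TZVP//B3LYP-D3(BJ)/def2-SVP in the gas phase for the acetoxy member, 14.3 kcal/mol, is lower than that for the 2-furyl member, 16.9 kcal/mol. For a third pair, the barrier in electronic energy above the separated molecules at ωB97M-V/def2-TZVP//B3LYP-D3(BJ)/def2-SVP in the gas phase for the trifluoromethyl member, 21.3 kcal/mol, is higher than that for the 2-thienyl member, 16.7 kcal/mol. The cyclopropyl member has a 14.9 kcal/mol barrier in electronic energy above the separated molecules at ωB97M-V/def2-TZVP//B3LYP-D3(BJ)/def2-SVP in the gas phase for the cyclopropyl member. The seven members cover a range of 8.0 kcal/mol between the lowest and the highest value of the barrier in electronic energy above the separated molecules at ωB97M-V/def2-TZVP//B3LYP-D3(BJ)/def2-SVP in the gas phase in the series.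

The next questions concern the saddle points themselves. By bond order is meant the Wiberg bond order in the IAO basis, by charge the IAO charge, at B3LYP-D3(BJ)/def2-SVP. Where on the path do these transition states stand? The transition state is early in all seven members. Which of the two new bonds has come further? C5-C4 stands at 53% of its change in bond order at the transition state of the ethylthio member, and C8-O2 stands at 18% of its change in bond order. Turning to the trifluoromethyl member, C5-C4 stands at 47% of its change in bond order at the transition state of the trifluoromethyl member, and C8-O2 stands at 31% of its change in bond order. For the acetoxy group, joined through oxygen, at the transition state of the acetoxy member, C8-O2 is less advanced than C5-C4.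

Now the reaction energies. In rising order of the reaction energy in electronic energy between the separate, relaxed molecules of the two sides at ωB97M-V/def2-TZVP//B3LYP-D3(BJ)/def2-SVP in the gas phase: the acetoxy member, -38.6 kcal/mol; the cyclopropyl member, -34.3 kcal/mol, and the methoxymethyl member, -34.0 kcal/mol, and the ethylthio member, -33.8 kcal/mol, and the trifluoromethyl member, -33.5 kcal/mol, about the same; the 2-thienyl member, -30.5 kcal/mol; the 2-furyl member, -28.9 kcal/mol. Does the reaction energy go along with the barrier here?

Among the seven members, in nine of the eleven pairs that differ in both, the lower barrier in electronic energy above the separated molecules at ωB97M-V/def2-TZVP//B3LYP-D3(BJ)/def2-SVP in the gas phase goes with the lower reaction energy between the separate, relaxed molecules of the two sides, in the other two with the higher; in five further pairs the barrier differs though the reaction energy does not.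

Next comes the charge on O2, the oxygen of the partner. With sulfur or oxygen attached to C8, the calculation finds -0.53 e on O2 at the transition state of the ethylthio member and -0.48 e on O2 at the transition state of the acetoxy member. With a ring attached, the values are -0.49 e on O2 at the transition state of the 2-furyl member, -0.49 e on O2 at the transition state of the 2-thienyl member and -0.50 e on O2 at the transition state of the cyclopropyl member. The two open-chain groups come with -0.47 e on O2 at the transition state of the methoxymethyl member and -0.44 e on O2 at the transition state of the trifluoromethyl member. Does the charge on O2 go along with the barrier here?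

Among the seven members, in every pair that differs in both, the lower barrier in electronic energy above the separated molecules at ωB97M-V/def2-TZVP//B3LYP-D3(BJ)/def2-SVP in the gas phase goes with the more negative charge on O2 at the transition state; in six further pairs the barrier differs though that charge does not.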